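On the board we have `CCC(=O)[N-:2][N+:5](C)=[CH2:9].C[Se][CH:3]=[CH2:6]>>CCC(=O)[N:2]1[N:5](C)[CH2:9][C@H:3]([Se]C)[CH2:6]1`. The bonds to make are C9-C3 and N2-C6. Two double bonds give way as well: C9-N5 drops to a single bond, and C3-C6 drops to a single bond.

Let us trace the atoms. In `[CH2:9]=[N+:5](C)[N-:2]C(=O)CC`, N2 carries the carbonyl group and a formal minus charge, N5 carries a methyl group and a formal plus charge, and C9 is the methylene end. In `[CH2:6]=[CH:3][Se]C`, C3 carries the methylseleno group and C6 is the methylene end. Now look at the drawn product, `CCC(=O)[N:2]1[CH2:6][C@@H:3]([Se]C)[CH2:9][N:5]1C`: N2, N5, C9, C3 and C6 make a five-membered ring, and the methylseleno group stays on C3.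

The step drawn here, read from left to right, is a 1,3-dipolar cycloaddition of an azomethine imine to an alkene.

The calculation locates a saddle point for this step, endo in shape, with methylseleno as the reference group. That saddle point and the minima on both sides are optimised at B3LYP-D3(BJ)/def2-SVP in the gas phase, and every other level we use is a single point on those geometries.

So we have three questions for the board. How high is the barrier at the level of the optimisation? What do the other levels give for this saddle point? And how far does each of those numbers lie from the first?

Unless the sentence names something else, read every energy as electronic energy at B3LYP-D3(BJ)/def2-SVP in the gas phase and every barrier as measured from the separated molecules. We start from the optimisation's own level, where the calculation arrives at a 5.8 kcal/mol barrier above the separated molecules, in electronic energy at B3LYP-D3(BJ)/def2-SVP in the gas phase.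

Now we take PBE0-D3(BJ)/def2-SVP, which keeps the basis set and brings in another functional. Its single points yield a 4.9 kcal/mol barrier above the separated molecules, in electronic energy at PBE0-D3(BJ)/def2-SVP//B3LYP-D3(BJ)/def2-SVP in the gas phase. Then we keep that functional and exchange the basis set, and PBE0-D3(BJ)/def2-TZVP yields an 8.2 kcal/mol barrier above the separated molecules, in electronic energy at PBE0-D3(BJ)/def2-TZVP//B3LYP-D3(BJ)/def2-SVP in the gas phase. With that basis set in place, we bring in one further functional, and ωB97X-D/def2-TZVP yields a 12.3 kcal/mol barrier above the separated molecules, in electronic energy at ωB97X-D/def2-TZVP//B3LYP-D3(BJ)/def2-SVP in the gas phase.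

What about the far end of the path, the product against the two starting molecules? We take the levels in the same order. We begin with a -47.6 kcal/mol reaction energy between the separate, relaxed molecules of the two sides, in electronic energy at B3LYP-D3(BJ)/def2-SVP in the gas phase. Next on the board goes a -56.4 kcal/mol reaction energy between the separate, relaxed molecules of the two sides, in electronic energy at PBE0-D3(BJ)/def2-SVP//B3LYP-D3(BJ)/def2-SVP in the gas phase. Beneath it we write a -49.6 kcal/mol reaction energy between the separate, relaxed molecules of the two sides, in electronic energy at PBE0-D3(BJ)/def2-TZVP//B3LYP-D3(BJ)/def2-SVP in the gas phase. The list closes with a -48.3 kcal/mol reaction energy between the separate, relaxed molecules of the two sides, in electronic energy at ωB97X-D/def2-TZVP//B3LYP-D3(BJ)/def2-SVP in the gas phase.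

Back to the barrier, and to our third question. We set each single-point value against the optimisation's own value, in the order we have been using. Start with the pair that shares a basis set: from B3LYP-D3(BJ)/def2-SVP to PBE0-D3(BJ)/def2-SVP//B3LYP-D3(BJ)/def2-SVP the barrier, counted from the separated molecules, moves by 0.9 kcal/mol: the two values count as about the same; both barriers are in electronic energy in the gas phase. Next, with the basis set exchanged, from B3LYP-D3(BJ)/def2-SVP to PBE0-D3(BJ)/def2-TZVP//B3LYP-D3(BJ)/def2-SVP the barrier, counted from the separated molecules, rises by 2.4 kcal/mol; both barriers are in electronic energy in the gas phase. Then, for the remaining functional, from B3LYP-D3(BJ)/def2-SVP to ωB97X-D/def2-TZVP//B3LYP-D3(BJ)/def2-SVP the barrier, counted from the separated molecules, rises by 6.5 kcal/mol; both barriers are in electronic energy in the gas phase.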